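A phenyl group sits next to one reacting atom and a chlorine sits on another in this drawing: `c1ccc([C:6]([CH:8]=[C:2]=[O:5])=[O:7])cc1.Cl[C:10]#[CH:3]>>Cl[c:10]1[o:7][c:6](-c2ccccc2)[cH:8][c:2](=[O:5])[cH:3]1`. As drawn, from left to right, this step is a [4+2] cycloaddition of an alpha-oxoketene with an alkyne to a 4H-pyran-4-one. On the left stands `[O:5]=[C:2]=[CH:8][C:6](=[O:7])c1ccccc1`, a phenyl ketone. Its carbonyl carbon C6 bears the phenyl group and O7, and the ketene group is attached through C8, which carries one hydrogen. C2 is the central carbon of that ketene group, and O5 is its oxygen. Beside it stands `[CH:3]#[C:10]Cl`, an alkyne with chlorine on C10 and hydrogen on C3. On the right stands one molecule, `[O:5]=[c:2]1[cH:3][c:10](Cl)[o:7][c:6](-c2ccccc2)[cH:8]1`, with a six-membered ring that holds one oxygen. Two bonds are new on the product side. O7-C10 joins the ketone oxygen to the carbon that bears chlorine, and C2-C3 joins the central ketene carbon to the alkyne carbon that bears hydrogen. As drawn, no bond is gone entirely; the other changes are changes of bond order. O7-C6 drops to a single bond, C8-C2 drops to a single bond, and C6-C8 rises to a double bond. The triple bond C10-C3 becomes a double bond in the ring. O7, a carbonyl oxygen on the left, is the ring oxygen on the right. C2 is the ring's carbonyl carbon, with O5 outside the ring. In this class two molecules become one; the two reaction energies told here are taken between the separate, relaxed molecules of the two sides, as the product side's energy less the reactant side's; the geometries, the harmonic frequencies and the energies all come from one level, B3LYP-D3(BJ)/def2-SVP in the gas phase. In electronic energy the reaction energy is -67.9 kcal/mol, with zero-point energy -63.0 kcal/mol: this step's correction comes to +4.9 kcal/mol. Zero-point energy is what vibrations hold even at absolute zero; one molecule made from two has more vibrations than the two had together. For the 22,029 computed steps of whatever class in which two molecules become one, the largest with 28 non-hydrogen atoms, +4.5 kcal/mol is the median correction, and from +3.4 kcal/mol to +5.6 kcal/mol lie four in five; where no class is known, add 4.5 kcal/mol to the electronic reaction energy and keep a margin of 1.1 kcal/mol. That count is mostly of cycloadditions, though, and a whole class of any kind can lie outside its margin. Narrowed to this class (277 counted steps) the median correction is +5.6 kcal/mol and four in five fall between +5.1 kcal/mol and +6.2 kcal/mol; this step's own correction lies under that range. The finer rule puts the reaction energy with zero-point energy of a further step of the class at its electronic reaction energy plus 5.6 kcal/mol, margin 0.6 kcal/mol, as far as that range reaches from the median; the two margins come from how far the corrections scatter; the error of the level itself is in neither. On this step, by the count of molecules alone, -67.9 kcal/mol plus 4.5 kcal/mol gives -63.4 kcal/mol, 0.4 kcal/mol from the computed -63.0 kcal/mol: inside the count's margin of 1.1 kcal/mol. The class's rule on this step: -67.9 kcal/mol plus 5.6 kcal/mol gives -62.3 kcal/mol, 0.7 kcal/mol from the computed -63.0 kcal/mol, outside the class's margin of 0.6 kcal/mol; the nearer estimate is the coarser one.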